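Which bonds have to be broken and made in `N#CC/C=[C:4]1\[CH2:5][C:9](=O)[O:7]1>>N#CCC=[C:4]=[O:7].O=[C:9]=[CH2:5]`? Take the list in order, class. C5-C4 breaks and C9-O7 breaks, so two bonds break. C5-C9 rises to a double bond, and O7-C4 rises to a double bond. And what forms between atoms that were apart? Nothing: every pair of atoms bonded on the right is already bonded on the left.

Now look at the reactant, `N#CC/C=[C:4]1\[CH2:5][C:9](=O)[O:7]1`. Its ring has four members: C4, C5, C9 and O7 in that order, closed by the bond from O7 back to C4. C5 is a methylene. C9 carries the carbonyl oxygen outside the ring, and with O7 it makes up the ester group of a four-membered lactone. C4 carries a double bond outside the ring, to a carbon that bears the cyanomethyl group.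

What happens to the ring? Walk around it and you see that the two bonds that break stand opposite each other, so the ring comes apart into two fragments. One fragment holds C4 and O7, and the other holds C5 and C9.

Which products do you get? C4 keeps its outer double bond and takes a second double bond, to O7, and that gives `N#CCC=C=O`, a ketene bearing the cyanomethyl group. C9 keeps its carbonyl oxygen and takes a double bond to C5, and that gives `C=C=O`, the parent ketene. Is the cyano group touched? No: it stays as drawn, and so does the methylene beside it. Both sides of the arrow hold the same atoms, and one molecule has become two.

How high is the barrier to that split?

Energies are electronic, at B3LYP-D3(BJ)/def2-SVP; the barrier is counted from the minimum at the reactant end of the path; each number in a solvent rests on single points at the gas-phase geometries and is set against the gas phase; 0.5 kcal/mol or less counts as about the same. In the calculation, the split of the ring carries a barrier of 48.2 kcal/mol in the gas phase. In acetonitrile the conductor-like model lowers the barrier by 4.6 kcal/mol and SMD lowers it by 4.2 kcal/mol. In toluene the conductor-like model lowers the barrier by 2.5 kcal/mol and SMD lowers it by 1.5 kcal/mol. In the conductor-like model the barrier comes out 2.1 kcal/mol lower in acetonitrile than in toluene. The charges are IAO charges. The labelled atoms are C4, C5, C9 and O7, the ring atoms as drawn, where C5-C4 and C9-O7 break and where C5-C9 and O7-C4 each rise to a double bond. The labelled atoms bear 0.39 e more charge, whatever its sign, at the transition state than at the reactant end of the path. In every 100 steps computed alike whose labelled atoms bear over 0.10 e more charge, signs aside, at the transition state, acetonitrile in the conductor-like model lowers the barrier in 62, raises it in 17 and leaves it about the same in 21: this step belongs to the 62 with the lower barrier; in SMD acetonitrile lowers this step's barrier.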